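Start with what the two drawn molecules carry. The diene is the five-membered ring `o1[cH:4][cH:5][cH:8][cH:7]1`, in which C4 and C7 each sit next to the ring oxygen and C5 and C8 make up the back of the ring. Its partner is `COC(=O)[C:9](F)=[CH2:3]`. There C9 bears both a fluorine atom and the methyl ester group, while C3 is a plain methylene end with nothing but hydrogen on it.

The product `COC(=O)[C@:9]1(F)[C@H:7]2O[C@H:4]([CH:5]=[CH:8]2)[CH2:3]1` tells which atoms have met. C4-C3 forms and C7-C9 forms, so the methylene end is joined to one carbon beside the oxygen and the fluorine-bearing carbon to the other. Inside the old ring, C4-C5 drops to a single bond and C8-C7 drops to a single bond, while C5-C8 rises to a double bond. C3-C9 drops to a single bond. The ring oxygen ends up as a bridge between C4 and C7, and C9 becomes a carbon with four different neighbours.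

At the saddle point the reacting atoms form a ring of six atoms, and the arrangement found is endo, with the ester partner s-cis.

What I want to know as somebody who reads such numbers in papers is plain. How high is the climb to this saddle point? What comes back on the product side? And how does the answer read when other levels are put on the same optimised structures?

A word on conventions: the level is B3LYP-D3(BJ)/def2-SVP in the gas phase and the energies are given in electronic energy, unless something else is named; a barrier is counted from the separated molecules. With the geometry's own level, the search for the saddle point ends with a barrier of 16.9 kcal/mol in electronic energy above the separated molecules at B3LYP-D3(BJ)/def2-SVP in the gas phase. For the product side the same treatment yields a reaction energy in electronic energy between the separate, relaxed molecules of the two sides at B3LYP-D3(BJ)/def2-SVP in the gas phase that comes to -8.2 kcal/mol.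

Next I keep the name of the method and change the basis set. This single point delivers a barrier of 20.4 kcal/mol in electronic energy above the separated molecules at B3LYP-D3(BJ)/def2-TZVP//B3LYP-D3(BJ)/def2-SVP in the gas phase. Set against the starting value, going from B3LYP-D3(BJ)/def2-SVP to B3LYP-D3(BJ)/def2-TZVP//B3LYP-D3(BJ)/def2-SVP, in electronic energy in the gas phase, raises the barrier, counted from the separated molecules, by 3.5 kcal/mol. The product side now has a reaction energy in electronic energy between the separate, relaxed molecules of the two sides at B3LYP-D3(BJ)/def2-TZVP//B3LYP-D3(BJ)/def2-SVP in the gas phase that comes to -4.0 kcal/mol.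

The next name in line brings a barrier of 15.9 kcal/mol in electronic energy above the separated molecules at PBE0-D3(BJ)/def2-TZVP//B3LYP-D3(BJ)/def2-SVP in the gas phase. Here going from B3LYP-D3(BJ)/def2-SVP to PBE0-D3(BJ)/def2-TZVP//B3LYP-D3(BJ)/def2-SVP, in electronic energy in the gas phase, moves the barrier, counted from the separated molecules, by 1.0 kcal/mol, which counts as about the same. Its companion value is a reaction energy in electronic energy between the separate, relaxed molecules of the two sides at PBE0-D3(BJ)/def2-TZVP//B3LYP-D3(BJ)/def2-SVP in the gas phase that comes to -13.9 kcal/mol.

The last family comes with two basis sets. One of them has a barrier of 19.3 kcal/mol in electronic energy above the separated molecules at ωB97X-D/def2-SVP//B3LYP-D3(BJ)/def2-SVP in the gas phase, and going from B3LYP-D3(BJ)/def2-SVP to ωB97X-D/def2-SVP//B3LYP-D3(BJ)/def2-SVP, in electronic energy in the gas phase, raises the barrier, counted from the separated molecules, by 2.4 kcal/mol. With it goes a reaction energy in electronic energy between the separate, relaxed molecules of the two sides at ωB97X-D/def2-SVP//B3LYP-D3(BJ)/def2-SVP in the gas phase that comes to -13.6 kcal/mol. The other has a barrier of 22.5 kcal/mol in electronic energy above the separated molecules at ωB97X-D/def2-TZVP//B3LYP-D3(BJ)/def2-SVP in the gas phase, along with a reaction energy in electronic energy between the separate, relaxed molecules of the two sides at ωB97X-D/def2-TZVP//B3LYP-D3(BJ)/def2-SVP in the gas phase that comes to -10.0 kcal/mol. For this final entry, going from B3LYP-D3(BJ)/def2-SVP to ωB97X-D/def2-TZVP//B3LYP-D3(BJ)/def2-SVP, in electronic energy in the gas phase, raises the barrier, counted from the separated molecules, by 5.7 kcal/mol.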